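`C[CH2:1]/[CH:5]=[CH:6]\[CH:8]=[CH2:4]>>C/[CH:1]=[CH:5]/[CH:6]=[CH:8]\[CH3:4]` and `CO[CH2:1]/[CH:5]=[CH:6]\[CH:8]=[CH2:4]>>CO/[CH:1]=[CH:5]/[CH:6]=[CH:8]\[CH3:4]`

Read from left to right, both reactions drawn here are of one class: each is a [1,5]-sigmatropic hydrogen shift.

One change separates the two structures: the group on C1 is methyl in the methyl member and methoxy in the methoxy member. Each reactant is an open chain holding a conjugated diene, drawn with double bonds at C8-C4 and C5-C6 and a methylene end at C4. C1 is the saturated carbon attached to C5, and it carries H1, another hydrogen and the varied group. In both reactions H1-C1 breaks and H1-C4 forms. C1-C5 and C6-C8 each rise to a double bond, and C5-C6 and C8-C4 each drop to a single bond. The varied group sits directly on C1, an atom of the breaking bond. The products are again conjugated dienes, and C4 is now a methyl carbon. The methyl member's product has a methyl group at each end of the chain; the methoxy member's has the methoxy group on C1 at one end.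

No lower barrier is named where the two lie within 1.0 kcal/mol; the two barriers have the same kind of zero: the reactant at its lowest located minimum; the level B3LYP-D3(BJ)/def2-SVP and the gas phase apply to every barrier here; no structure is optimised anew for the other kind of energy: geometries and harmonic frequencies are those of B3LYP-D3(BJ)/def2-SVP; the zero-point-corrected energy is the electronic energy plus the zero-point energy of the harmonic vibrations. The barriers in electronic energy are 34.5 kcal/mol for the methyl member and 31.2 kcal/mol for the methoxy member, a gap of 3.3 kcal/mol with the methoxy member as the lower. In the zero-point-corrected energy the barrier is 31.5 kcal/mol for the methyl member and 28.3 kcal/mol for the methoxy member, a gap of 3.2 kcal/mol with the methoxy member as the lower. The change from electronic energy to the zero-point-corrected energy moves the methyl member's barrier by -3.0 kcal/mol and the methoxy member's by -2.9 kcal/mol; the gap between the two, counted as the methoxy member's barrier less the methyl member's, changes from -3.3 kcal/mol to -3.2 kcal/mol, by 0.1 kcal/mol. Among 146 counted pairs that 105 reactions of the class form, the sizes of the moves have these medians: 3.0 kcal/mol for a barrier, 0.1 kcal/mol for a gap; for eight of ten gaps the move is 0.2 kcal/mol or less; among the 58 pairs with a called gap in electronic energy the order is the same in the zero-point-corrected energy for 56, the other way round for none and too close to call for 2; this pair is among those counted. When a further pair of the class is taken up, the gap in the zero-point-corrected energy is usually found within 0.2 kcal/mol of the gap in electronic energy; the barriers themselves move at least twice as far: 3.0 kcal/mol in the median against 0.1 kcal/mol; what is counted is what the change of the kind of energy does to a pair's gap, not the error of the harmonic treatment. This pair's own move of the gap, 0.1 kcal/mol, lies within the 0.2 kcal/mol that covers eight cases of ten; and the order stands: the lower barrier is the methoxy member's in electronic energy and in the zero-point-corrected energy.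

How often such an estimate holds was counted on some computed cases of the class; for further cases it may hold less often.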